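Both paths start from the same two molecules, `[N-:8]=[N+:6]=[O:5]` and `FC(F)(F)c1ccc([C:7]#[CH:4])cc1`. Each joins the two ends of the chain of N8, N6 and O5 to the two carbons of the alkyne, and each closes a five-membered ring. In the alkyne, C7 carries the aryl ring with its trifluoromethyl group, and C4 carries hydrogen. In both products N6 sits between N8 and O5, and C4 and C7 stay bonded to one another. What has to be known, then, is which end of the chain meets which carbon.

The substituted carbon at nitrogen path is drawn as `[N-:8]=[N+:6]=[O:5].FC(F)(F)c1ccc([C:7]#[CH:4])cc1>>FC(F)(F)c1ccc(-[c:7]2[n:8][n:6][o:5][cH:4]2)cc1`. Two bonds form here, N8-C7 and O5-C4. The substituted carbon at oxygen path is drawn as `[N-:8]=[N+:6]=[O:5].FC(F)(F)c1ccc([C:7]#[CH:4])cc1>>FC(F)(F)c1ccc(-[c:7]2[o:5][n:6][n:8][cH:4]2)cc1`. The two bonds that form here are O5-C7 and N8-C4. The drawings settle which atoms end up joined, and there their help stops. How far has each new bond come at the transition state? How high does each barrier stand? Can the two barriers be told apart at all? Each question needs its own answer, and none of them can be read off a drawing.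

Start with the shape. On each path the reacting atoms form a ring of five atoms at the transition state, and that description is shared word for word. A closer look needs terms that are pinned down. By bond order is meant the Wiberg bond order in the IAO basis, by charge the IAO charge, at B3LYP-D3(BJ)/def2-SVP.

How far have the new bonds come on the substituted carbon at nitrogen path? N8-C7 has made 29% of its change in bond order at the transition state of the substituted carbon at nitrogen path, and O5-C4 has made 25% of its change in bond order. Does one of these two really stand out in front? In the calculation, N8-C7 and O5-C4 are about equally far along at the transition state of the substituted carbon at nitrogen path. The other path has to face the same inquiry. O5-C7 has made 21% of its change in bond order at the transition state of the substituted carbon at oxygen path, and N8-C4 has made 32% of its change in bond order.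

Progress along a bond carries no energy with it, and a sceptic wants the heights themselves. Those need a convention, stated once: energies are given in electronic energy at ωB97M-V/def2-TZVP//B3LYP-D3(BJ)/def2-SVP in the gas phase and a barrier is counted from the separated molecules, unless something else is named. How high, then, are the two barriers? The barrier in electronic energy above the separated molecules at ωB97M-V/def2-TZVP//B3LYP-D3(BJ)/def2-SVP in the gas phase on the substituted carbon at nitrogen path, 29.9 kcal/mol, and that on the substituted carbon at oxygen path, 29.1 kcal/mol, are about the same. How wide is the gap between them? The barrier in electronic energy above the separated molecules at ωB97M-V/def2-TZVP//B3LYP-D3(BJ)/def2-SVP in the gas phase of the substituted carbon at oxygen path and that of the substituted carbon at nitrogen path lie 0.8 kcal/mol apart, which counts as about the same. Can a gap of that size carry a verdict? The substituted carbon at oxygen path and the substituted carbon at nitrogen path lie too close to name a winner.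

What remains to be asked is what, if anything, sets the two transition states apart. Where does each saddle point stand along its path? The transition state is early in both paths. The charges on the reacting atoms are the next thing to inspect, one atom at a time. Take the nitrogen end of the chain: the charge on N8 at the transition state of the substituted carbon at nitrogen path, -0.15 e, and that at the transition state of the substituted carbon at oxygen path, -0.14 e, are about the same. The oxygen end has a charge of -0.26 e on O5 at the transition state of the substituted carbon at nitrogen path beside a charge of -0.28 e on O5 at the transition state of the substituted carbon at oxygen path. The two alkyne carbons deserve the same scrutiny, path by path. Here the structure carries a charge of -0.15 e on C4 at the transition state of the substituted carbon at nitrogen path and a charge of -0.03 e on C7. On the other path stand a charge of 0.02 e on C7 at the transition state of the substituted carbon at oxygen path and a charge of -0.19 e on C4.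

What of the far end of each path, the two finished rings? The reaction energy in electronic energy between the separate, relaxed molecules of the two sides at ωB97M-V/def2-TZVP//B3LYP-D3(BJ)/def2-SVP in the gas phase on the substituted carbon at nitrogen path, -44.9 kcal/mol, and that on the substituted carbon at oxygen path, -45.6 kcal/mol, are about the same.

A last check concerns the level behind the energies, and the level used for the geometries has its own pair of barriers to show. The barrier in electronic energy above the separated molecules at B3LYP-D3(BJ)/def2-SVP in the gas phase on the substituted carbon at oxygen path, 23.4 kcal/mol, is lower than that on the substituted carbon at nitrogen path, 24.6 kcal/mol.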